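Which bonds change, and between which atoms, in the step `COC(=O)[C:9]1=[C:6](c2ccco2)[C@H:4]2CC[C@@H:3]1[C:8]2=[O:5]>>COC(=O)[C:9]1=[CH:3]CC[CH:4]=[C:6]1c1ccco1.[C-:8]#[O+:5]`, and what does its barrier say for a next step of its class?

In the reactant a methyl ester group sits on C9, and a furan ring, joined through the carbon next to its oxygen, sits on C6; C9 and C6 share a carbon-carbon double bond. C9 is bonded to C3, and C6 to C4. C3 and C4 each carry one hydrogen and one methylene carbon, and the two methylene carbons are bonded to each other. As drawn, from left to right, this step is a cheletropic loss of carbon monoxide from a cyclic ketone to a diene.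

The reactant `COC(=O)[C:9]1=[C:6](c2ccco2)[C@H:4]2CC[C@@H:3]1[C:8]2=[O:5]` is a bridged bicyclic ketone. C3, C9, C6, C4 and the two methylene carbons make a ring of six carbons, and the carbonyl carbon C8, with O5 on it, spans that ring as a one-carbon bridge between C3 and C4. C8 bears no other group. Two bonds break in the step, C4-C8 and C3-C8, and they are the two bonds that tie the bridge to the ring. C8 and O5 leave as carbon monoxide, `[C-:8]#[O+:5]`, and C8-O5 goes from the double bond of the ketone to a triple bond. What is new in `COC(=O)[C:9]1=[CH:3]CC[CH:4]=[C:6]1c1ccco1` is a pair of ring double bonds: C4-C6 rises to a double bond, C9-C3 rises to a double bond, and C6-C9 drops to a single bond between them. C3 and C4 now each bear one hydrogen and no bridge.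

The geometries come from B3LYP-D3(BJ)/def2-SVP; the barriers, electronic energies in the gas phase, count from the reactant at its lowest located minimum. This step's barrier reads 40.1 kcal/mol at B3LYP-D3(BJ)/def2-SVP and 40.6 kcal/mol at ωB97M-V/def2-TZVP, a move by +0.5 kcal/mol. Eight of ten of the 378 steps of its class computed alike show a move between +1.2 kcal/mol and +3.4 kcal/mol, with a median of +2.5 kcal/mol: this step lies under the lower end of that span. What to allow for on a next step of this class computed alike: 1.3 kcal/mol around the barrier at B3LYP-D3(BJ)/def2-SVP with the class's median added, as in eight of ten or more of these steps. For this step the sum did not come within the allowance: 42.6 kcal/mol, 2.0 kcal/mol from its barrier at ωB97M-V/def2-TZVP.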